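`[H]/[N:6]=[C:3](\NC)[CH:5]=O`

Notes to self on the acyl shift pair. The single change is the group on C5: a hydrogen in `[H]/[N:6]=[C:3](/[CH:5]=O)NC`, a methyl group in `[H]/[N:6]=[C:3](\NC)[C:5](C)=O`. Everything else in the two skeletons is drawn alike. C5 is the carbonyl carbon, and it is one of the reacting atoms itself: it is bonded to C3 in the reactant and to N6 in the product.

Written out for the hydrogen member, the step is `[H]/[N:6]=[C:3](\NC)[CH:5]=O>>C[NH+]=[C-:3][NH:6][CH:5]=O`. C3-C5 breaks and N6-C5 forms, and the acyl group ends up on the nitrogen that was the imine nitrogen, giving `C[NH+]=[C-:3][NH:6][CH:5]=O`; the methyl member gives `C[NH+]=[C-:3][NH:6][C:5](C)=O` in the same way. C3, C5 and N6 make a ring of three atoms at the transition state. In the product as drawn, C3 carries a formal negative charge next to a positively charged nitrogen.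

Questions to keep open while reading on. How high is the barrier for a shift through a three-membered ring, and what does the methyl group on the migrating carbon do to it? Which of the two bonds at C5 has come further at the saddle point? Does C5 carry a different charge in the two members? Where does the step end in energy?

Convention for everything below: energies are given in electronic energy at ωB97M-V/def2-TZVP//B3LYP-D3(BJ)/def2-SVP in the gas phase, unless something else is named, and a barrier is counted from the minimum at the reactant end of the path. On the barrier, the calculation finds that going from the hydrogen member to the methyl member raises the barrier in electronic energy above the minimum at the reactant end of the path at ωB97M-V/def2-TZVP//B3LYP-D3(BJ)/def2-SVP in the gas phase by 2.7 kcal/mol, from 49.4 kcal/mol to 52.1 kcal/mol.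

Now the two transition states, one bond question at a time. For the bookkeeping, the charges are IAO charges and the bond orders are of Wiberg's kind, in the IAO basis, at B3LYP-D3(BJ)/def2-SVP. The varied group stands on C5, and both changing sigma bonds meet at that atom. Starting with the hydrogen member, at the transition state of the hydrogen member, N6-C5 is further along than C3-C5. Turning to the other one, at the transition state of the methyl member, N6-C5 is further along than C3-C5. As for the place of the saddle point along the path, the transition state is central in both members. Setting the two side by side, the two members are about the same in the share of its change in bond order that N6-C5 has made, the share of its change in bond order that C3-C5 has made, the charge on C3 and the charge on N6, all at the transition state.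

What remains is the atom that bears the varied group. Computed for that carbon, the charge on C5 at the transition state of the methyl member, 0.41 e, is more positive than that at the transition state of the hydrogen member, 0.28 e.

Then the end of the step: the reaction energy in electronic energy between the minima at the two ends of the path at ωB97M-V/def2-TZVP//B3LYP-D3(BJ)/def2-SVP in the gas phase for the hydrogen member, 14.8 kcal/mol, is lower than that for the methyl member, 16.7 kcal/mol.

For my own check on the geometry's level, the hydrogen member has a barrier of 49.4 kcal/mol in electronic energy above the minimum at the reactant end of the path at B3LYP-D3(BJ)/def2-SVP in the gas phase for the hydrogen member. The methyl member has a barrier of 52.5 kcal/mol in electronic energy above the minimum at the reactant end of the path at B3LYP-D3(BJ)/def2-SVP in the gas phase for the methyl member.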